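We start at the moving part, the bond between a carbonyl carbon and an amide nitrogen that also carries a hydrogen and an aromatic ring. On the board we draw compound P, `c1(O)ccc(c[c:1]1[NH:4][C:3](=[O:6])[CH2:5]CC1CCCC1)-c1ccccc1`, and beside it compound Q, `[C:8](=[O:7])([CH:9]1CC1)[NH:10][c:11]1ncnc2c1nc([nH]2)-c1cc2c(cccc2)cc1`. The step, each time, is a turn around the carbon-nitrogen bond in an N-aryl amide. The axis in compound P is C3-N4, and in compound Q it is C8-N10. Structures and energies were obtained with a neural network potential named OrbMol v2. Both drawings show the same core: a carbonyl oxygen, a nitrogen with its hydrogen, and an aromatic carbon on that nitrogen. The neighbours differ. In compound P, C1 belongs to a benzene ring with a hydroxy group on the adjacent ring carbon, and C3 carries C5, the first methylene of a chain that ends in a cyclopentane ring. In compound Q, C11 belongs to the pyrimidine part of a purine, bonded to a ring nitrogen and a fusion carbon, and C8 carries C9, a carbon of a cyclopropane ring. We take compound P first and follow the groups on the nitrogen around the axis. The measure is gas-phase electronic energy, from the starting minimum. We climb to a saddle point 17.1 kcal/mol above the start for compound P. Each barrier comes from one starting conformer only. Now we watch the atoms around the axis. C1 and H4 of compound P trade places: C1 is on the side of O6 in the starting form, H4 in the final form. C3-N4 of compound P reads 1.45 Å at the top of the barrier, against 1.37 Å in the starting form and 1.38 Å in the final form. C3-C5 of compound P turns as well on the way, and a turn about N4-C1 of compound P comes with the motion. The end of compound P lies 3.3 kcal/mol above the start. The potential approximates ωB97M-V in def2-TZVPD. We keep this scale and walk along the second axis in the same way. We write down a barrier of 11.2 kcal/mol for compound Q. The side of O7 of compound Q is held by H10 in the starting form and by C11 in the final form. C8-N10 of compound Q reads 1.46 Å at the top of the barrier, against 1.40 Å in the starting form and 1.39 Å in the final form. The group joined through C8-C9 of compound Q turns as well. The end of compound Q lies 6.4 kcal/mol above the start. Each molecule has one located saddle point here, and more may exist. We set the two profiles side by side on the board and read across. Compound Q passes over a barrier 5.9 kcal/mol lower than that of compound P. Compound P also carries a phenyl ring on its benzene ring, and compound Q carries a naphthyl group on its purine. These molecules differ in more than the groups beside the axis.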